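What do the frontier orbitals of the two molecules offer? Here partner A is `[O-:9][N+:5]#[C:4]c1cccs1`, which bears C4, N5 and O9, and partner B is `COC[C:8]#[N:6]`, which bears N6 and C8. For partner A the calculation places the HOMO of partner A at -6.3 eV at B3LYP-D3(BJ)/def2-SVP and the LUMO of partner A at -1.7 eV at B3LYP-D3(BJ)/def2-SVP. Partner B has the HOMO of partner B at -8.0 eV at B3LYP-D3(BJ)/def2-SVP and the LUMO of partner B at 0.1 eV at B3LYP-D3(BJ)/def2-SVP. Which pairing of a filled with an empty orbital has the narrower spacing? In this case, the gap from the HOMO of partner A to the LUMO of partner B at B3LYP-D3(BJ)/def2-SVP, 6.4 eV, and the gap from the HOMO of partner B to the LUMO of partner A at B3LYP-D3(BJ)/def2-SVP, 6.3 eV, are about the same.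

Now the reaction itself: `c1csc([C:4]#[N+:5][O-:9])c1.COC[C:8]#[N:6]>>COC[c:8]1[o:9][n:5][c:4](-c2cccs2)[n:6]1`. The step drawn here, read from left to right, is a 1,3-dipolar cycloaddition of a nitrile oxide to a cyano group.

The drawing shows that two bonds form, C4-N6 and O9-C8. C4 carries the thiophene ring, and C8 carries the methoxymethyl group. The product holds a five-membered ring with two nitrogens and one oxygen. Both triple bonds of the reactants, C4-N5 and N6-C8, end up inside this ring.

How close have the reacting atoms come at the saddle point? The optimised structure has 2.03 Å for C4-N6 and 2.19 Å for O9-C8 at the transition state. And how far has each new bond come? The bond orders are of Wiberg's kind, in the IAO basis and the charges are IAO charges, at B3LYP-D3(BJ)/def2-SVP. At this point, the bond order of C4-N6 at the transition state, 0.33, is larger than that of O9-C8, 0.23. In terms of progress, C4-N6 stands at 27% of its change in bond order at the transition state, and O9-C8 stands at 20% of its change in bond order. How much of each triple bond remains there? The structure shows a bond order of 2.05 for C4-N5 and a bond order of 2.59 for N6-C8.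

Where does this point lie between reactants and product? The saddle point is early, and along the path the bonds change in one stage. Does either partner hand charge to the other? The saddle point carries a net charge of -0.01 e on partner A at the transition state and a net charge of 0.01 e on partner B at the transition state.

What does it cost to bend each partner into shape? The setting, unless another is named: free energy (harmonic, 1 atm), ωB97M-V/def2-TZVP//B3LYP-D3(BJ)/def2-SVP, the gas phase, with a barrier measured from the complex of the two partners. For the bending, the electronic distortion energy of partner A at B3LYP-D3(BJ)/def2-SVP in the gas phase, 23.4 kcal/mol, is larger than that of partner B, 2.8 kcal/mol. Set beside these costs comes an electronic interaction energy of -17.4 kcal/mol between the two distorted partners at the transition state at B3LYP-D3(BJ)/def2-SVP in the gas phase.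

How high, then, is the climb? The calculation arrives at a barrier that comes to 21.6 kcal/mol in free energy (harmonic, 1 atm) above the complex of the two partners at ωB97M-V/def2-TZVP//B3LYP-D3(BJ)/def2-SVP in the gas phase. And where does the step end? It closes with a reaction energy of -45.9 kcal/mol in free energy (harmonic, 1 atm) between the minima at the two ends of the path at ωB97M-V/def2-TZVP//B3LYP-D3(BJ)/def2-SVP in the gas phase.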